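I begin with what sits on the reacting atoms. The enol `C/[CH:4]=[CH:6]/O` has a double bond between C4 and C6. C4 carries a methyl group and a hydrogen. C6 carries the hydroxyl group and a hydrogen. The aldehyde `C[CH2:2][CH:5]=O` has C2, a methylene carbon with a methyl group on it, bonded to C5, the carbonyl carbon. The product is one molecule, `C[CH:4]([CH:6](O)[CH:5]=O)[CH2:2]C`.

Now I list the bonds. C6-C5 forms. C4-C2 forms. C2-C5 breaks. C6-C4 drops to a single bond. So the ethyl group sits on C4 in the product and the formyl group sits on C6. The four reacting atoms C2, C5, C6 and C4 make a ring of four at the saddle point. I commit to that picture and go on.

What would one expect from the structures alone? The forecaster reasoned that a four-center exchange of a sigma bond against a pi bond should be costly. It thought that stretching an unactivated carbon-carbon sigma bond would add to the cost. The forecaster argued that polarity should soften this somewhat. The forecaster pictured the hydroxyl group pushing electron density onto C4, and it thought C6 would be the electrophilic end. The forecaster pictured C5 becoming carbanion-like as its bond to C2 stretched. It reasoned that C6-C5 pairs the most polarised centers and that a planar carbonyl carbon should accept a partner readily. The forecaster therefore expected C6-C5 to be the more advanced of the two new bonds, and it expected C4-C2 at the saturated ethyl carbon to be the less advanced one. It guessed a distance for each and a barrier.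

Next I look at the geometry of the four-membered ring. The saddle point shows C6-C5 at 1.63 Å and C4-C2 at 2.42 Å and C2-C5 at 2.01 Å at the transition state. On the contact between C6 and the carbonyl carbon: the forecast of 2.00 Å for C6-C5 came out 0.37 Å too long. On the contact between C4 and the ethyl carbon: the forecast of 2.15 Å for C4-C2 came out 0.27 Å too short.

Distances are one measure. I also want each bond's share of its change. A word on definitions: bond orders are Wiberg bond orders in the IAO basis and charges are IAO charges, at B3LYP-D3(BJ)/def2-SVP on the data set's geometries. For the two new bonds, C6-C5 stands at 76% of its change in bond order at the transition state, and C4-C2 stands at 24% of its change in bond order. For the breaking bond, C2-C5 stands at 49% of its change in bond order. On the two new bonds side by side: the blind forecast that C6-C5 would be further along than C4-C2 at the transition state holds: C6-C5 is further along than C4-C2 at the transition state. The old double bond is my next question, and the calculation gives a bond order of 1.13 for C6-C4 at the transition state. Where does charge sit in the ethyl group's carbon? The calculation gives a charge of -0.31 e on C2 and a charge of 0.18 e on C5. C5 is still positive, so the forecaster's picture of a carbanion-like C5 does not hold. Which side does the saddle point look like? Here on average the three forming and breaking bonds stand at 50% of their change in bond order, and this is a central transition state.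

Only now do I ask how high. The convention comes in here: barriers are counted from the separate reactants, each as the data set optimised it on its own; unless something else is named they are given in electronic energy, in the gas phase, at B3LYP-D3/TZVP. The saddle point and the energies, at B3LYP-D3/TZVP, come from the RGD1 data set, which assigned the saddle point to this reaction with a trained classifier and reports no path followed from it at a DFT level; ours, on the data set's geometries, are the bond orders and charges, at B3LYP-D3(BJ)/def2-SVP. The calculation gives a barrier of 66.7 kcal/mol in electronic energy at B3LYP-D3/TZVP in the gas phase (above the separate reactants, each as the data set optimised it on its own). On the height of the barrier: the blind forecast of 75.0 kcal/mol for the barrier in electronic energy at B3LYP-D3/TZVP in the gas phase (above the separate reactants, each as the data set optimised it on its own) came out 8.3 kcal/mol too high. How do the two sides compare? The calculation gives a -20.5 kcal/mol reaction energy in electronic energy at B3LYP-D3/TZVP in the gas phase (between the molecules of the two sides, each as the data set optimised it on its own). For the way back, the calculation gives an 87.2 kcal/mol reverse barrier in electronic energy at B3LYP-D3/TZVP in the gas phase (above the product as the data set optimised it on its own).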